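Which bonds change between which atoms in the step `CC(=O)[C:4]1=[C:9](C(C)(C)C)[O:5][C:8](=[O:2])[C:10]1=[O:3]>>CC(=O)[C:4]([C:9](C(C)(C)C)=[O:5])=[C:10]=[O:3].[C-:8]#[O+:2]`, and what barrier does the calculation give for it? As drawn, from left to right, this step is a loss of carbon monoxide from a furan-2,3-dione to an alpha-oxoketene. Two bonds have to be broken, O5-C8 and C8-C10, and no new pair of atoms has to be joined: every other change lies between atoms that are already bonded. The reactant is a neutral molecule built on a five-membered ring of C4, C9, O5, C8 and C10. O5 is the ring oxygen and links C9 to C8. C8 and C10 are neighbouring ring carbonyl carbons: C8 bears O2, and C10 bears O3 and is bonded to C4. C4 and C9 share the double bond of the ring. C4 carries an acetyl group and C9 a tert-butyl group, and both groups are unchanged on the product side. Breaking O5-C8 and C8-C10 opens the ring and releases C8 and O2 as carbon monoxide. C8-O2, a double bond in the ring, is a triple bond in carbon monoxide, drawn with a formal negative charge on C8 and a formal positive charge on O2. In the open-chain product, O5-C9 rises to a double bond, which makes C9 a ketone carbon bearing the tert-butyl group. C4-C9 drops to a single bond and C10-C4 rises to a double bond. C10-O3 is drawn as a double bond on both sides, and the new ketene unit runs from C4 through C10 to O3. Both barriers are electronic energies in the gas phase, counted from the reactant at its lowest located minimum, on geometries from B3LYP-D3(BJ)/def2-SVP. At B3LYP-D3(BJ)/def2-SVP this step's barrier is 33.2 kcal/mol, at ωB97M-V/def2-TZVP 31.7 kcal/mol: a move by -1.5 kcal/mol. The 219 steps of its class computed alike show -0.5 kcal/mol in the median for that change, eight of ten between -2.4 kcal/mol and +0.3 kcal/mol: this step lies inside that span. A small median move, -0.5 kcal/mol: on a next step of this class computed alike allow for 1.9 kcal/mol around the barrier at B3LYP-D3(BJ)/def2-SVP with the median added: so near the sum came to the barrier at ωB97M-V/def2-TZVP in eight of ten or more of these steps. This step's own sum, 32.7 kcal/mol, misses its barrier at ωB97M-V/def2-TZVP by 1.0 kcal/mol: within the allowance.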